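`COC(=O)C[c:4]1[n:10][n:6][cH:8][n:9][n:1]1.C[C:7]#[CH:11]>>COC(=O)C[C@:4]12[N:10]=[N:6][C@H:8]([N:9]=[N:1]1)[CH:11]=[C:7]2C`

`COC(=O)C[c:4]1[n:10][n:6][cH:8][n:9][n:1]1.[CH:7]#[CH:11]>>COC(=O)C[C@@:4]12[N:10]=[N:6][C@@H:8]([N:9]=[N:1]1)[CH:11]=[CH:7]2`

As drawn, from left to right, either reaction is a Diels-Alder reaction of an azine with an alkyne.

The methyl member and the hydrogen member share one azine, a six-membered ring of four nitrogen atoms and two carbon atoms. Around this ring run C4, N10, N6, C8, N9 and N1. C4 carries a methylene group that ends in an ester group, and C8 carries a hydrogen atom. The partner of the azine is an alkyne with C7 and C11 as its triply bonded carbons, and C11 bears a hydrogen atom in both members. Two bonds form in either reaction, C4-C7 and C8-C11, and no bond breaks. Within the ring, C4-N1, C4-N10, N9-C8 and N6-C8 each drop to a single bond, while N1-N9 and N10-N6 each rise to a double bond. C7-C11 becomes a double bond. The one group that is changed stands on C7, an atom that gains a bond: in the methyl member C7 bears a methyl group, and the alkyne is propyne; in the hydrogen member C7 bears a hydrogen atom, and the alkyne is ethyne. Each product is a bicyclic molecule with C4 and C8 as bridgeheads, joined by three bridges: N10 and N6, N1 and N9, C7 and C11, each with a double bond. The ester side chain stays on C4.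

The geometries come from B3LYP-D3(BJ)/def2-SVP for both levels; the numbers compared are electronic energies in the gas phase; a gap is called only where it is larger than 1.0 kcal/mol; either member's barrier starts from the separated molecules. For the methyl member the barrier at M06-2X/def2-TZVP is 18.9 kcal/mol, for the hydrogen member it is 15.9 kcal/mol, a gap of 3.0 kcal/mol with the hydrogen member as the lower. The methyl member's barrier stands at 19.0 kcal/mol and the hydrogen member's at 16.3 kcal/mol at ωB97M-V/def2-TZVP: the hydrogen member has the lower barrier, by 2.7 kcal/mol. Going from M06-2X/def2-TZVP to ωB97M-V/def2-TZVP, the barrier of the methyl member moves by +0.1 kcal/mol, that of the hydrogen member by +0.4 kcal/mol: the gap (the hydrogen member's barrier less the methyl member's) goes from -3.0 kcal/mol to -2.7 kcal/mol and so moves by 0.3 kcal/mol. For the 50 pairs counted in this class, which 50 reactions make up, 0.2 kcal/mol is the median size of a barrier's move and 0.3 kcal/mol that of a gap's; eight of ten gaps move by 0.5 kcal/mol or less; counted over the 21 pairs whose gap is called at M06-2X/def2-TZVP: the same order at ωB97M-V/def2-TZVP in 17, the other order in none, too close to call in 4; the count takes in this pair too. As for a further pair of this class, the gap at M06-2X/def2-TZVP stands for the gap at ωB97M-V/def2-TZVP, give or take 0.5 kcal/mol in eight cases of ten; a barrier's own median move, 0.2 kcal/mol, does not exceed a gap's 0.3 kcal/mol; how true either level is lies outside these numbers. The gap of this pair moves by 0.3 kcal/mol, which lies within the 0.5 kcal/mol that covers eight cases of ten; the order of the two holds, with the hydrogen member the lower at M06-2X/def2-TZVP as at ωB97M-V/def2-TZVP.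

How often such an estimate holds was counted on some computed cases of the class; for further cases it may hold less often.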